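Look at what sits on the reacting atoms in `CCC[CH2:8][OH:6].c1coc(C[CH:4]=[O:2])n1>>CCC[CH:8]=[O:6].c1coc(C[CH2:4][OH:2])n1`. On the left, C8 carries a propyl chain, the oxygen O6 and the hydrogen H8, with one more hydrogen beside it, and O6 carries H6, so this partner is an alcohol. In the other partner, C4 is an aldehyde carbon, doubly bonded to O2 and joined to a methylene group. That methylene group links to a five-membered ring holding one oxygen and one nitrogen.

Reading across the arrow, the bonds H8-C8 and O6-H6 break, and H8-C4 and H6-O2 form. C8-O6 rises to a double bond, and C4-O2 drops to a single bond. So C8 and O6 hand over one hydrogen each, and C4 and O2 take one each. The step drawn here, read from left to right, is an uncatalysed transfer of two hydrogens from an alcohol to a carbonyl group.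

How high is the barrier to this exchange? How far does that number differ from one level of theory to the next? And how do the two sides of the arrow stand in energy?

The saddle point and the minima on both sides were optimised at B3LYP-D3(BJ)/def2-SVP, and every other level named below is a single point on those geometries. For the energies, unless something else is named, an energy here is an electronic energy at B3LYP-D3(BJ)/def2-SVP in the gas phase and a barrier is counted from the separated molecules. The geometry's own level gives a 16.3 kcal/mol barrier at B3LYP-D3(BJ)/def2-SVP in the gas phase, in electronic energy, above the separated molecules. With the dispersion term left off, the same basis set carries a 21.9 kcal/mol barrier at B3LYP/def2-SVP//B3LYP-D3(BJ)/def2-SVP in the gas phase, in electronic energy, above the separated molecules. Keeping the dispersion term and changing the basis set brings a 21.1 kcal/mol barrier at B3LYP-D3(BJ)/def2-TZVP//B3LYP-D3(BJ)/def2-SVP in the gas phase, in electronic energy, above the separated molecules. Changing the functional as well, the calculation arrives at a 22.3 kcal/mol barrier at M06-2X/6-31G(d)//B3LYP-D3(BJ)/def2-SVP in the gas phase, in electronic energy, above the separated molecules. The same functional on its other basis set has a 23.7 kcal/mol barrier at M06-2X/6-311+G(d,p)//B3LYP-D3(BJ)/def2-SVP in the gas phase, in electronic energy, above the separated molecules. One further functional closes the series with a 24.7 kcal/mol barrier at ωB97M-V/def2-TZVP//B3LYP-D3(BJ)/def2-SVP in the gas phase, in electronic energy, above the separated molecules.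

Now the two sides of the arrow, in the same order of levels. The geometry's own level has a -7.2 kcal/mol reaction energy at B3LYP-D3(BJ)/def2-SVP in the gas phase, in electronic energy, between the separate, relaxed molecules of the two sides. Next come a -6.8 kcal/mol reaction energy at B3LYP/def2-SVP//B3LYP-D3(BJ)/def2-SVP in the gas phase, in electronic energy, between the separate, relaxed molecules of the two sides and a -6.3 kcal/mol reaction energy at B3LYP-D3(BJ)/def2-TZVP//B3LYP-D3(BJ)/def2-SVP in the gas phase, in electronic energy, between the separate, relaxed molecules of the two sides. The following pair is a -7.4 kcal/mol reaction energy at M06-2X/6-31G(d)//B3LYP-D3(BJ)/def2-SVP in the gas phase, in electronic energy, between the separate, relaxed molecules of the two sides and a -6.6 kcal/mol reaction energy at M06-2X/6-311+G(d,p)//B3LYP-D3(BJ)/def2-SVP in the gas phase, in electronic energy, between the separate, relaxed molecules of the two sides. The series closes with a -6.3 kcal/mol reaction energy at ωB97M-V/def2-TZVP//B3LYP-D3(BJ)/def2-SVP in the gas phase, in electronic energy, between the separate, relaxed molecules of the two sides.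

How far does each barrier stand from the one on the geometry's own level? Take the dispersion term on its own to begin with: at B3LYP-D3(BJ)/def2-SVP, in electronic energy, the D3(BJ) dispersion term lowers the barrier, counted from the separated molecules, by 5.6 kcal/mol. Turning to the basis set, from B3LYP-D3(BJ)/def2-SVP to B3LYP-D3(BJ)/def2-TZVP//B3LYP-D3(BJ)/def2-SVP the barrier, counted from the separated molecules, rises by 4.8 kcal/mol; both barriers are in electronic energy in the gas phase. Next in line, from B3LYP-D3(BJ)/def2-SVP to M06-2X/6-31G(d)//B3LYP-D3(BJ)/def2-SVP the barrier, counted from the separated molecules, rises by 6.0 kcal/mol; both barriers are in electronic energy in the gas phase. With the other basis set of that pair, from B3LYP-D3(BJ)/def2-SVP to M06-2X/6-311+G(d,p)//B3LYP-D3(BJ)/def2-SVP the barrier, counted from the separated molecules, rises by 7.4 kcal/mol; both barriers are in electronic energy in the gas phase. For the last of the series, from B3LYP-D3(BJ)/def2-SVP to ωB97M-V/def2-TZVP//B3LYP-D3(BJ)/def2-SVP the barrier, counted from the separated molecules, rises by 8.4 kcal/mol; both barriers are in electronic energy in the gas phase.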